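As drawn, the groups at the reacting atoms of the nitrone `C=C/[CH:1]=[N+:5](/C)[O-:7]` are a vinyl group on C1 and a methyl group on N5. C1 also carries one hydrogen and is joined to N5 by a double bond, and N5 is joined to O7 by a single bond. N5 has a formal positive charge and O7 a formal negative charge, so the reacting part of this molecule is the three-atom chain C1, N5, O7. The nitrile `CN(C)C(=O)[C:2]#[N:6]` has a triple bond between C2 and N6. C2 bears the carbonyl carbon of a dimethylamide group, and N6 bears no substituent. The two molecules are joined in the product `C=C[C@@H:1]1[N:5](C)[O:7][C:2](C(=O)N(C)C)=[N:6]1`. As drawn, from left to right, this step is a 1,3-dipolar cycloaddition of a nitrone to a nitrile.

The ends of the nitrone chain are C1 and O7, and the two atoms of the nitrile triple bond are their partners. Two bonds form: C1-N6 joins the carbon end of the nitrone to the nitrile nitrogen, and O7-C2 joins the oxygen end to the nitrile carbon. C1-N5 drops to a single bond, and N6-C2 drops to a double bond. The product carries no formal charge at N5 or O7. Its five-membered ring runs through C1, N5, O7, C2 and N6 and closes at C1. Each ring atom keeps the group it brought: the vinyl group and the hydrogen stay on C1, the methyl group on N5, and the dimethylamide group on C2. O7 and N6 carry no substituent outside the ring. C1 is a stereocentre in the product, with hydrogen, the vinyl group, N5 and N6 as its four different substituents. The carbon-carbon double bond of the vinyl group and the carbonyl of the dimethylamide group stand unchanged in the drawn structures on both sides. At the saddle point the reacting atoms form a ring of five atoms.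

A bond's progress is the share made of its change in Wiberg bond order from end to end of the path; the energies, electronic, in the gas phase, at B3LYP-D3(BJ)/def2-SVP, count from the complex of the two partners. 23.9 kcal/mol is the barrier, -5.2 kcal/mol the reaction energy. The saddle point has C1-N6 at 2.04 Å (bond order 0.40) and O7-C2 at 1.80 Å (bond order 0.49). 43%: so far, on the mean, the two forming bonds have come at the saddle point; over 57 steps of the class, computed alike, the median is 40%, and the middle eight tenths run from 36% to 42%: this step lies at the upper edge of that span, within a point of its end. Up to a reaction energy of -16.6 kcal/mol, their median, these steps make up the more downhill half, with saddle points at a median of 39%; the other half at 41%: in this class the bonds have come less far at the saddle points of the more downhill steps; this step is of the less downhill half. Three classes computed alike, in the order of their median reaction energies, each with that median and with the median of how far the bonds have come at its saddle points: an allylboration of an aldehyde, 88 steps: -35.9 kcal/mol, 38%; this step's class, 57 steps: -16.6 kcal/mol, 40%; a 1,3-shift of a silyl group from nitrogen to oxygen, 90 steps: +4.7 kcal/mol, 50%. Eight of ten or more of the steps of this step's class keep within 4 points of its median; allow for as much on a next step of the class; less far the more downhill that next step is.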